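Reading a drawing like this, I look first at what is attached to the reacting atoms. In the ketene `CC(C)[C:5](C)=[C:1]=O`, C5 carries a methyl group and an isopropyl group, the latter attached through its branch carbon, and C1 next door carries the ketene oxygen. In the aldehyde `FC[CH:6]=[O:2]`, the carbonyl carbon C6 carries a hydrogen and a fluoromethyl group, and O2 is the carbonyl oxygen. The fluorine is two bonds away from C6 and stays on its own carbon throughout.

Join the two molecules and four bonds change. C5-C6 forms. C1-O2 forms. C5-C1 drops to a single bond, and C6-O2 drops to a single bond. C1 ends up as the lactone carbonyl carbon and O2 as the ring oxygen. The product is a lactone with a four-membered ring, and I count two stereocentres in it, bonded to each other.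

Both paths make and change exactly these bonds. What separates them is the name of the product, the trans lactone or the cis lactone. The trans lactone path is `CC(C)[C:5](C)=[C:1]=O.FC[CH:6]=[O:2]>>CC(C)[C@@:5]1(C)[C:1](=O)[O:2][C@@H:6]1CF`. The cis lactone path is `CC(C)[C:5](C)=[C:1]=O.FC[CH:6]=[O:2]>>CC(C)[C@@:5]1(C)[C:1](=O)[O:2][C@H:6]1CF`. The two drawn products have the same atoms joined in the same order, and the drawings differ at C6 alone, where the handedness is opposite.

That leaves a chemist with plain questions. Where on the path does each transition state lie? How high is each barrier from the same starting pair? Which lactone lies at the end of the path with the lower barrier, and how big is the gap? And what, at the transition states, tells the two apart?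

I turn now to the calculation, which follows both paths from the ketene and the aldehyde. For the progress of the bonds and the distribution of charge, bond orders are Wiberg bond orders in the IAO basis and charges are IAO charges, at B3LYP-D3(BJ)/def2-SVP. Looking at the two optimised saddle points, the transition state is early in both paths.

Next come the energies, and energies are given in electronic energy at ωB97M-V/def2-TZVP//B3LYP-D3(BJ)/def2-SVP in the gas phase, unless something else is named, and a barrier is counted from the separated molecules. On the climb to the two transition states, going from the cis lactone path to the trans lactone path lowers the barrier in electronic energy above the separated molecules at ωB97M-V/def2-TZVP//B3LYP-D3(BJ)/def2-SVP in the gas phase by 1.7 kcal/mol, from 24.7 kcal/mol to 23.0 kcal/mol. For the fork as drawn above, the trans lactone path is favoured over the cis lactone path, of the paths computed.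

What energy separates the starting molecules from each finished lactone? In the calculation, the reaction energy in electronic energy between the separate, relaxed molecules of the two sides at ωB97M-V/def2-TZVP//B3LYP-D3(BJ)/def2-SVP in the gas phase on the trans lactone path, -37.7 kcal/mol, is lower than that on the cis lactone path, -36.6 kcal/mol.

What sets the two transition states apart? Going through the progress of the new bonds and the charges on the four reacting atoms, the two paths are about the same in the share of its change in bond order that C5-C6 has made, the share of its change in bond order that C1-O2 has made, the charge on C5, the charge on C1, the charge on C6 and the charge on O2, all at the transition state.

The structures themselves came from a second method, and with it the barrier in electronic energy above the separated molecules at B3LYP-D3(BJ)/def2-SVP in the gas phase on the cis lactone path, 20.5 kcal/mol, is higher than that on the trans lactone path, 19.2 kcal/mol.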